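`C[C:4](C)=[N+:1]=[N-:2].C[C:9]#[C:8]C(F)(F)F`

I start with what is drawn. The diazo carbon C4 carries two methyl groups. On the alkyne, C8 carries the trifluoromethyl group and C9 carries a methyl group. Here is the step: `C[C:4](C)=[N+:1]=[N-:2].C[C:9]#[C:8]C(F)(F)F>>C[C:4]1(C)[N:1]=[N:2][C:9](C)=[C:8]1C(F)(F)F`. As drawn, from left to right, this step is a 1,3-dipolar cycloaddition of a diazo compound to an alkyne. Two bonds form, C4-C8 and N2-C9. The product holds a ring of five atoms: C4, N1, N2, C9 and C8. C4-N1 drops to a single bond, and C8-C9 drops from a triple to a double bond.

Now the height of the climb. The forecaster reasoned that the two methyl groups would make the diazo compound electron-rich. The forecaster expected the trifluoromethyl group to make the alkyne electron-poor. That pairing should ease the climb. The forecaster expected the methyl groups on C4 to raise the barrier somewhat.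

Then the balance of the whole step. The forecaster reasoned that a diazo compound would be a high-energy species. It expected a strongly exothermic step for that reason. The forecaster judged that the azo unit and the two methyl groups in the ring would cost something, but it concluded that the net would be clearly downhill.

I need a number now. The level is ωB97M-V/def2-TZVP//B3LYP-D3(BJ)/def2-SVP in the gas phase, the energies are given in electronic energy and a barrier is counted from the separated molecules, unless something else is named. The calculation finds an 8.2 kcal/mol barrier in electronic energy above the separated molecules at ωB97M-V/def2-TZVP//B3LYP-D3(BJ)/def2-SVP in the gas phase. The blind forecast of 11.0 kcal/mol for the barrier in electronic energy above the separated molecules at ωB97M-V/def2-TZVP//B3LYP-D3(BJ)/def2-SVP in the gas phase was 2.8 kcal/mol too high.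

That is one number for one saddle point. Other kinds of energy give other numbers for it, and I write each one down before I move on. Zero-point energy is the vibrational energy a molecule keeps even in its lowest state. I put that term in and get a 9.4 kcal/mol barrier in electronic energy with zero-point energy above the separated molecules at ωB97M-V/def2-TZVP//B3LYP-D3(BJ)/def2-SVP in the gas phase. Enthalpy comes next, with an 8.8 kcal/mol barrier in enthalpy above the separated molecules at ωB97M-V/def2-TZVP//B3LYP-D3(BJ)/def2-SVP in the gas phase. Then I pass to free energy, where I note a 21.6 kcal/mol barrier in free energy (harmonic, 1 atm) above the separated molecules at ωB97M-V/def2-TZVP//B3LYP-D3(BJ)/def2-SVP in the gas phase. I keep the standard state and switch the treatment of the low modes, reaching a 22.3 kcal/mol barrier in free energy (low modes after Grimme, 1 atm) above the separated molecules at ωB97M-V/def2-TZVP//B3LYP-D3(BJ)/def2-SVP in the gas phase. Back with harmonic modes, a change of standard state brings a 19.7 kcal/mol barrier in free energy (harmonic, 1 M) above the separated molecules at ωB97M-V/def2-TZVP//B3LYP-D3(BJ)/def2-SVP in the gas phase. Both changes in one number make a 20.4 kcal/mol barrier in free energy (low modes after Grimme, 1 M) above the separated molecules at ωB97M-V/def2-TZVP//B3LYP-D3(BJ)/def2-SVP in the gas phase.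

I turn to where the step leads. The path ends with a reaction energy that comes to -52.4 kcal/mol in electronic energy between the minima at the two ends of the path at B3LYP-D3(BJ)/def2-SVP in the gas phase. I also get a reaction energy that comes to -58.3 kcal/mol in electronic energy between the minima at the two ends of the path at ωB97M-V/def2-TZVP//B3LYP-D3(BJ)/def2-SVP in the gas phase. The two sides give a reaction energy that comes to -63.4 kcal/mol in electronic energy between the separate, relaxed molecules of the two sides at ωB97M-V/def2-TZVP//B3LYP-D3(BJ)/def2-SVP in the gas phase. The blind forecast of -45.0 kcal/mol for the reaction energy in electronic energy between the separate, relaxed molecules of the two sides at ωB97M-V/def2-TZVP//B3LYP-D3(BJ)/def2-SVP in the gas phase was 18.4 kcal/mol too high.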